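`CCO[C:9]1=[C:3](Cl)[CH2:5][S:7](=O)(=O)[CH2:8]1`

C5-S7, C8-S7, C5-C3, C9-C8 and C3-C9 are the bonds that change in `CCO[C:9]1=[C:3](Cl)[CH2:5][S:7](=O)(=O)[CH2:8]1>>CCO[C:9]([C:3](Cl)=[CH2:5])=[CH2:8].O=[S:7]=O`. As drawn, from left to right, this step is a cheletropic loss of sulfur dioxide from a 3-sulfolene to a diene.

The reactant is a five-membered ring, and its ring atoms run C9, C3, C5, S7 and C8, with C8 closing back onto C9. S7 is the ring's sulfur. It carries two oxygen atoms, each drawn with a double bond, and it is joined to the two methylene carbons C5 and C8. C9 and C3 are the ring carbons joined by the drawn double bond. C9 bears an ethoxy group, attached through its oxygen, and C3 bears a chlorine atom. Each of the two alkene carbons therefore carries one substituent, and the two methylene carbons carry hydrogens alone.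

The two carbon-sulfur bonds differ in their surroundings as drawn. C5 is attached to C3, the carbon with the chlorine, while C8 is attached to C9, the carbon with the ethoxy group. The two ends of the sulfur bridge thus have different neighbours, and the ring has no mirror plane through S7 as a matter of connectivity.

The drawing gives the two ends of the step and is silent on the path between them. It places all five changes in the one step, and it records nothing on how far each has gone at any point along the way.

Two bonds break outright, and the other three stay between the atoms they already join and change in order. No bond forms between atoms that were apart in the reactant. C5-S7 breaks and C8-S7 breaks, and the ring is gone. S7 leaves with its two oxygen atoms as sulfur dioxide. C5-C3 rises to a double bond, C9-C8 rises to a double bond, and C3-C9 drops to a single bond. The ethoxy group stays on C9 and the chlorine stays on C3. The organic product is an open chain of four carbons, C5, C3, C9 and C8, with a methylene end on each side and the two substituents on its two inner carbons.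

At B3LYP-D3(BJ)/def2-SVP in the gas phase: electronic energies, counted from the minimum at the reactant end of the path; a bond's progress is the share made of its change in Wiberg bond order between the path's two ends. The step has a barrier of 17.9 kcal/mol and a reaction energy of -2.6 kcal/mol. At the saddle point C5-S7 measures 2.41 Å (bond order 0.31) and C8-S7 measures 2.06 Å (bond order 0.52). 46%: so far, on the mean, the two breaking bonds have come at the saddle point; over 408 steps of the class, computed alike, the median is 54%, and the middle eight tenths run from 50% to 58%: this step lies under the lower end of that span. These steps split at their median reaction energy, +1.1 kcal/mol: the half with the lower reaction energies has its saddle points at a median of 54%, the other half at 55%: within a point of each other: in this class the two halves do not part; this step is of the half with the lower reaction energies. Beside two other classes computed alike, from the most downhill on, each with its median reaction energy and the median of how far the bonds have come at its saddle points: a loss of carbon dioxide from a dioxazolone to an isocyanate (the Lossen type), 65 steps: -46.0 kcal/mol, 45%; a 1,3-dipolar cycloaddition of a sulfine (a thiocarbonyl oxide) to an alkene, 299 steps: -30.6 kcal/mol, 37%; this step's class, 408 steps: +1.1 kcal/mol, 54%. Eight of ten or more of the steps of this step's class keep within 4 points of its median; allow for as much on a next step of the class. With the geometries unchanged, a better level, ωB97M-V/def2-TZVP, gives this step a barrier of 32.3 kcal/mol and a reaction energy of +11.2 kcal/mol. In electronic energy the step is therefore uphill, not downhill. At ωB97M-V/def2-TZVP the median reaction energy for this step's class would be about +14 kcal/mol in place of +1.1 kcal/mol. At ωB97M-V/def2-TZVP the median reaction energy for the 1,3-dipolar cycloaddition of a sulfine to an alkene would be about -27 kcal/mol in place of -30.6 kcal/mol.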